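Start with the drawing, and claim nothing beyond it: `C[C:1](C)=[N+:5]=[N-:6].COC(=O)C[C:2]#[C:8]C>>COC(=O)C[C:2]1=[C:8](C)[N:6]=[N:5][C:1]1(C)C`. On the left, C1 carries two methyl groups and is bonded to N5, which is bonded to the terminal N6. In the other molecule a triple bond joins C2 and C8; C8 carries a methyl group, and C2 carries a methylene group that leads on to the ester group. On the right stands a ring of five atoms: C1, C2, C8, N6 and N5. Two bonds form, C1-C2 and N6-C8, while C1-N5 drops to a single bond and C2-C8 to a double bond. The step drawn here, read from left to right, is a 1,3-dipolar cycloaddition of a diazo compound to an alkyne.

What has to be known next? How high is the saddle point between these two ends, and high above what? Does the number stay put under a change of method, or of surroundings? A barrier is a difference, so its starting point has to be named along with it.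

The convention needs stating: energies are given in electronic energy at ωB97M-V/def2-TZVP//B3LYP-D3(BJ)/def2-SVP in the gas phase and a barrier is counted from the separated molecules, unless something else is named. On that footing the saddle point presents a barrier of 14.0 kcal/mol in electronic energy above the separated molecules at ωB97M-V/def2-TZVP//B3LYP-D3(BJ)/def2-SVP in the gas phase. But do the two molecules have to start out apart? They can also meet in a complex, and that minimum is a zero of its own. Counted from there, the same saddle point presents a barrier of 20.4 kcal/mol in electronic energy above the complex of the two partners at ωB97M-V/def2-TZVP//B3LYP-D3(BJ)/def2-SVP in the gas phase.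

How far apart do the two zeros lie at the level of the geometry itself? Counted from the complex of the two partners the barrier in electronic energy at B3LYP-D3(BJ)/def2-SVP in the gas phase is 8.7 kcal/mol higher than counted from the separated molecules. One caution: in a basis of this size each partner borrows the other's basis functions once the two are close, which lowers the complex and the transition state by a few kcal/mol against the separated molecules (basis-set superposition).

The starting point is one variable, and the method is another. Does the saddle point keep its height when the same structures are handed to other methods? Level after level on the same structures (the saddle point and the minima on both sides, from B3LYP-D3(BJ)/def2-SVP), the barrier in electronic energy above the separated molecules in the gas phase reads 10.4 kcal/mol at B3LYP-D3(BJ)/def2-SVP, 13.2 kcal/mol at B3LYP-D3(BJ)/def2-TZVP, 12.6 kcal/mol at PBE0-D3(BJ)/def2-TZVP, 13.8 kcal/mol at ωB97X-D/def2-SVP and 14.0 kcal/mol at ωB97M-V/def2-TZVP. A sceptic then asks for each distance from the level that produced the geometry. With B3LYP-D3(BJ)/def2-SVP as the reference, B3LYP-D3(BJ)/def2-TZVP//B3LYP-D3(BJ)/def2-SVP gives a barrier, counted from the separated molecules, that is 2.8 kcal/mol higher, in electronic energy in the gas phase. Next, with B3LYP-D3(BJ)/def2-SVP as the reference, PBE0-D3(BJ)/def2-TZVP//B3LYP-D3(BJ)/def2-SVP gives a barrier, counted from the separated molecules, that is 2.2 kcal/mol higher, in electronic energy in the gas phase. And with B3LYP-D3(BJ)/def2-SVP as the reference, ωB97X-D/def2-SVP//B3LYP-D3(BJ)/def2-SVP gives a barrier, counted from the separated molecules, that is 3.4 kcal/mol higher, in electronic energy in the gas phase.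

One question remains open: what do surroundings do to the count? Two continuum models in each of two solvents answer it. Going from the gas phase to a conductor-like polarizable continuum model of acetonitrile at B3LYP-D3(BJ)/def2-SVP, in electronic energy, raises the barrier, counted from the separated molecules, by 3.0 kcal/mol. With the other model, going from the gas phase to the SMD (solvation model based on density) continuum model of acetonitrile at B3LYP-D3(BJ)/def2-SVP, in electronic energy, raises the barrier, counted from the separated molecules, by 3.2 kcal/mol. Turning to the second solvent, going from the gas phase to a conductor-like polarizable continuum model of toluene at B3LYP-D3(BJ)/def2-SVP, in electronic energy, raises the barrier, counted from the separated molecules, by 1.6 kcal/mol. With its other model, going from the gas phase to the SMD (solvation model based on density) continuum model of toluene at B3LYP-D3(BJ)/def2-SVP, in electronic energy, raises the barrier, counted from the separated molecules, by 2.1 kcal/mol.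

Where does the step lead? The step carries a -49.0 kcal/mol reaction energy in electronic energy between the minima at the two ends of the path at B3LYP-D3(BJ)/def2-SVP in the gas phase. It also shows a -54.9 kcal/mol reaction energy in electronic energy between the minima at the two ends of the path at ωB97M-V/def2-TZVP//B3LYP-D3(BJ)/def2-SVP in the gas phase.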